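`CCC[CH2:5][OH:9].COC(=O)OC[CH:7]=[O:4]`

Both aldehydes carry their varied group on the methylene carbon bonded to the carbonyl carbon C7, and neither group stands on a reacting atom. In `COC(=O)OCC=O` that methylene bears the methoxycarbonyloxy group through an oxygen. In `COCCC=O` it bears the methoxymethyl group, which places an ether oxygen one carbon further out. The partner in both members is the same alcohol, `CCCCO`. The reaction as drawn for the methoxycarbonyloxy member is `CCC[CH2:5][OH:9].COC(=O)OC[CH:7]=[O:4]>>CCC[CH:5]=[O:9].COC(=O)OC[CH2:7][OH:4]`, and the methoxymethyl member changes the same bonds. H5 moves from C5 to C7, and H9 moves from O9 to O4. H5-C7 and H9-O4 form, H5-C5 and O9-H9 break, C5-O9 rises to a double bond and C7-O4 drops to a single bond. From these structures one would expect the carbonate oxygen to pull on C7 through a single carbon and to make C7 a readier acceptor for the incoming hydride. The ether oxygen should reach C7 only in diluted form. The forecaster reasoned that the barrier would depend on how readily C7 would accept negative charge, so the methoxycarbonyloxy aldehyde should have the lower barrier. The forecaster judged an inductive effect through one saturated carbon to be real but not dramatic, and it reasoned that the gap between the members should stay in that measure. Unless something else is named, an energy here is an electronic energy at ωB97M-V/def2-TZVP on geometries from B3LYP-D3(BJ)/def2-SVP in the gas phase and a barrier is counted from the separated molecules. The blind forecast that the methoxycarbonyloxy member would have the lower barrier holds: the barrier in electronic energy above the separated molecules at ωB97M-V/def2-TZVP//B3LYP-D3(BJ)/def2-SVP in the gas phase for the methoxymethyl member, 25.9 kcal/mol, is higher than that for the methoxycarbonyloxy member, 24.7 kcal/mol. On the size of the separation, the blind forecast of 2.5 kcal/mol for the gap by which the methoxycarbonyloxy member would lie below the other, both barriers taken in electronic energy above the separated molecules at ωB97M-V/def2-TZVP//B3LYP-D3(BJ)/def2-SVP in the gas phase, came out 1.3 kcal/mol too large, which counts as a hit. In the calculation, the barrier in electronic energy above the separated molecules at ωB97M-V/def2-TZVP//B3LYP-D3(BJ)/def2-SVP in the gas phase of the methoxymethyl member lies 1.2 kcal/mol above that of the methoxycarbonyloxy member.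

The changed group stands on the neighbour of C7. The transfer of H5 to that carbon is the place to begin at each transition state. Bond orders are Wiberg bond orders in the IAO basis, at B3LYP-D3(BJ)/def2-SVP. For H5, at the transition state of the methoxycarbonyloxy member, H5-C5 and H5-C7 are about equally far along, and at the transition state of the methoxymethyl member, H5-C5 and H5-C7 are about equally far along. H9 travels between the two oxygens O9 and O4, and here at the transition state of the methoxycarbonyloxy member, H9-O4 and O9-H9 are about equally far along. The other member shows the same for this hydrogen: at the transition state of the methoxymethyl member, H9-O4 and O9-H9 are about equally far along. The two hydrogen transfers of the methoxymethyl member can also be set against each other. There, at the transition state of the methoxymethyl member, H5-C5 and H9-O4 are about equally far along, and at the transition state of the methoxymethyl member, H5-C5 and O9-H9 are about equally far along. Across the four bonds, the two members are about the same in the mean share of their change in bond order that the four forming and breaking bonds have made, the share of its change in bond order that H5-C7 has made, the share of its change in bond order that H9-O4 has made, the share of its change in bond order that H5-C5 has made, the share of its change in bond order that O9-H9 has made and the synchronicity, all at the transition state. As for the place of the saddle point on the path, the transition state is central in both members.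

The step ends in `CCCC=O`, with `COC(=O)OCCO` or `COCCCO` beside it. For these two ends of the path, the reaction energy in electronic energy between the separate, relaxed molecules of the two sides at ωB97M-V/def2-TZVP//B3LYP-D3(BJ)/def2-SVP in the gas phase for the methoxycarbonyloxy member, -5.0 kcal/mol, is lower than that for the methoxymethyl member, -3.0 kcal/mol. For the energies of the geometry calculations themselves, the barrier in electronic energy above the separated molecules at B3LYP-D3(BJ)/def2-SVP in the gas phase for the methoxycarbonyloxy member, 15.8 kcal/mol, is lower than that for the methoxymethyl member, 17.2 kcal/mol.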